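`C/[CH:6]=[CH:4]\[CH2:1][O:5]/[CH:2]=[CH:9]/CC#N`

A: C9-C6 forms and O5-C1 breaks. That is what the drawn structures of `C/[CH:6]=[CH:4]\[CH2:1][O:5]/[CH:2]=[CH:9]/CC#N>>C[C@H:6]([CH:4]=[CH2:1])[C@H:9](CC#N)[CH:2]=[O:5]` demand. Around these two, C2-O5 rises to a double bond and so does C1-C4, while C9-C2 drops to a single bond and so does C4-C6.

B: So the reacting atoms close a ring at the saddle point?

A: Yes, a ring of six atoms, in boat shape. The cyano group and its methylene link hang on C9 and stay as they are.

B: How high is the barrier, and in which terms do you quote it?

A: The convention comes ahead of any value: barriers are counted from the reactant at its lowest located minimum; unless something else is named they are given in electronic energy, in the gas phase, at ωB97M-V/def2-TZVP//B3LYP-D3(BJ)/def2-SVP. For this saddle point the calculation gives a barrier of 36.5 kcal/mol in electronic energy above the reactant at its lowest located minimum at ωB97M-V/def2-TZVP//B3LYP-D3(BJ)/def2-SVP in the gas phase.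

B: That is the bare electronic value. What does the zero-point energy do?

A: With it we have a barrier of 34.6 kcal/mol in electronic energy with zero-point energy above the reactant at its lowest located minimum at ωB97M-V/def2-TZVP//B3LYP-D3(BJ)/def2-SVP in the gas phase.

B: And the enthalpy?

A: The enthalpy of activation is the difference in heat content between saddle point and reactant, thermal terms of the vibrations included. Here it comes out as a barrier of 34.2 kcal/mol in enthalpy above the reactant at its lowest located minimum at ωB97M-V/def2-TZVP//B3LYP-D3(BJ)/def2-SVP in the gas phase.

B: Then the free energy.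

A: The harmonic treatment yields a barrier of 36.0 kcal/mol in free energy (harmonic, 1 atm) above the reactant at its lowest located minimum at ωB97M-V/def2-TZVP//B3LYP-D3(BJ)/def2-SVP in the gas phase.

B: What if the low modes are handled otherwise?

A: Then the result is a barrier of 35.4 kcal/mol in free energy (low modes after Grimme, 1 atm) above the reactant at its lowest located minimum at ωB97M-V/def2-TZVP//B3LYP-D3(BJ)/def2-SVP in the gas phase.

B: Now keep the geometries and change the level. What does each one say?

A: Side by side, on the geometries optimised at B3LYP-D3(BJ)/def2-SVP, the saddle point's and those of the minima on both sides, the barrier in electronic energy above the reactant at its lowest located minimum in the gas phase comes to 29.9 kcal/mol at B3LYP-D3(BJ)/def2-SVP, 33.9 kcal/mol at PBE0-D3(BJ)/def2-SVP, 32.6 kcal/mol at PBE0-D3(BJ)/def2-TZVP, 36.4 kcal/mol at ωB97X-D/def2-TZVP and 36.5 kcal/mol at ωB97M-V/def2-TZVP.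

B: And the shifts against the geometry's own level?

A: In turn, going from B3LYP-D3(BJ)/def2-SVP to PBE0-D3(BJ)/def2-SVP//B3LYP-D3(BJ)/def2-SVP, in electronic energy in the gas phase, raises the barrier, counted from the reactant at its lowest located minimum, by 4.0 kcal/mol. Next, going from B3LYP-D3(BJ)/def2-SVP to PBE0-D3(BJ)/def2-TZVP//B3LYP-D3(BJ)/def2-SVP, in electronic energy in the gas phase, raises the barrier, counted from the reactant at its lowest located minimum, by 2.7 kcal/mol. Also, going from B3LYP-D3(BJ)/def2-SVP to ωB97X-D/def2-TZVP//B3LYP-D3(BJ)/def2-SVP, in electronic energy in the gas phase, raises the barrier, counted from the reactant at its lowest located minimum, by 6.5 kcal/mol.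

B: One item is still open, the standard state. What is the harmonic free energy at the other one?

A: There the step has a barrier of 36.0 kcal/mol in free energy (harmonic, 1 M) above the reactant at its lowest located minimum at ωB97M-V/def2-TZVP//B3LYP-D3(BJ)/def2-SVP in the gas phase.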